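Which bonds change in this step, and how high is its barrier?

Let us start with the groups on and next to the reacting atoms, as the step is drawn: `COC(=O)O[C:6](=[CH2:4])[CH-:8][N+:1]#[C:7]C>>COC(=O)O[C:6]1=[CH:8][N:1]=[C:7](C)[CH2:4]1`. As drawn, from left to right, this step is a 1,5-electrocyclisation of a C-vinyl nitrile ylide.

The reactant `[CH2:4]=[C:6]([CH-:8][N+:1]#[C:7]C)OC(=O)OC` holds its reacting atoms in an open chain of five: C4, C6, C8, N1 and C7. At one end stands C4, a methylene end with two hydrogens, joined by a double bond to C6. C6 bears no hydrogen. Its substituent is the methyl carbonate group, attached through an oxygen atom, and a single bond links C6 to C8. C8 bears one hydrogen and the formal negative charge, and it is joined to N1. N1 bears the formal positive charge and is joined by a triple bond to C7. At the other end stands C7, whose substituent is a methyl group.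

Now read the changes between the two drawings. C7 and C4 are the two ends of the chain, and the new bond C7-C4 forms between them. C6-C4 drops to a single bond. C8-C6 rises to a double bond. C7-N1 drops from a triple to a double bond. The product `COC(=O)O[C:6]1=[CH:8][N:1]=[C:7](C)[CH2:4]1` is a neutral five-membered ring, closed by the new bond, and both formal charges are gone. C4 is now a ring methylene between C6 and C7, and C7 bears its methyl group on a ring carbon doubly bonded to N1.

Geometries from B3LYP-D3(BJ)/def2-SVP; on them electronic energies in the gas phase, barriers from the reactant at its lowest located minimum. This step's barrier reads 14.5 kcal/mol at M06-2X/def2-TZVP and 11.9 kcal/mol at ωB97M-V/def2-TZVP, a move by -2.6 kcal/mol. The 66 steps of its class computed alike show -2.8 kcal/mol in the median for that change, eight of ten between -3.2 kcal/mol and -2.6 kcal/mol: this step lies at the upper edge of that span. For a next step of this class computed alike: add the class's median to the barrier at M06-2X/def2-TZVP and allow for 0.4 kcal/mol: in eight of ten or more of these steps the sum lay that near the barrier at ωB97M-V/def2-TZVP. For this step too the sum came within the allowance: 11.7 kcal/mol, 0.2 kcal/mol from its barrier at ωB97M-V/def2-TZVP; without the median added the miss is 2.6 kcal/mol; this step is itself among the 66 steps counted.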